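Let me read the drawing: `CC(C)C/[C:7](=[CH:5]/[N-:6][N+:2]#[C:3]C)[CH3:1]>>CC(C)C[C:7](/[CH:5]=[N:6]\[N:2]=[CH:3]\C)=[CH2:1]`. I take the atoms one by one. C1 is a methyl carbon on C7, and H1 is one of its hydrogens. C7 also carries an isobutyl group and is double-bonded to C5. C5 holds one hydrogen and is joined to N6, which bears the formal negative charge. N6 is joined to N2, which bears the formal positive charge. N2 is triple-bonded to C3, and C3 carries a methyl group and no hydrogen.

The step drawn here, read from left to right, is a [1,6] shift of hydrogen from a methyl group, cis to the dipole on the far carbon of the vinyl group, to the nitrile carbon of an N-vinyl nitrile imine, giving an azine. This shift is one of two rival steps of this nitrile imine, and this calculation does not show it to beat the other, ring closure to a 4H-pyrazole.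

Now the bookkeeping. H1-C3 forms. H1-C1 breaks. C1-C7 rises to a double bond. C5-N6 rises to a double bond. C7-C5 drops to a single bond. N2-C3 is drawn triple on the left and double on the right. I need a measure for all this. Bond orders are Wiberg bond orders in the IAO basis and charges are IAO charges, at B3LYP-D3(BJ)/def2-SVP.

So the questions are set. How long are the two bonds to H1 at the saddle point? How far has each come? Is one further on than the other?

I fix the two ends for reference: H1-C1 measuring 1.10 Å at the reactant end of the path, and H1-C3 measuring 1.10 Å at the product end of the path. The optimised saddle point has lengths of 1.39 Å for H1-C3 and 1.34 Å for H1-C1 at the transition state. Its bond orders are H1-C3 with a bond order of 0.42 and H1-C1 with a bond order of 0.50. Now the progress. H1-C3 stands at 45% of its change in bond order, and H1-C1 stands at 47% of its change in bond order. That leaves my third question. At the transition state, H1-C1 and H1-C3 are about equally far along.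

Where does this point sit between the two ends? The transition state is central, and along the path the bonds change in one stage.

What charge does H1 carry on its way across? I compare two points on the path and find H1 with a charge of 0.12 e at the reactant end of the path and H1 with a charge of 0.12 e at the transition state.

Next I want the height. Unless something else is named, an energy here is an electronic energy at ωB97M-V/def2-TZVP on geometries from B3LYP-D3(BJ)/def2-SVP in the gas phase and a barrier is counted from the reactant at its lowest located minimum. For this step the calculation gives a barrier of 26.6 kcal/mol above the reactant at its lowest located minimum, in electronic energy at ωB97M-V/def2-TZVP//B3LYP-D3(BJ)/def2-SVP in the gas phase.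

Where does the azine end up? I close the step with a reaction energy of -24.9 kcal/mol between the reactant and the product, each at its lowest located minimum, in electronic energy at ωB97M-V/def2-TZVP//B3LYP-D3(BJ)/def2-SVP in the gas phase.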